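`C[CH:6]=[N+:7]=[N-:1].CCN(C)[C:3]#[N:9]`

The diazo carbon C6 carries a methyl group and one hydrogen, and the nitrile carbon C3 carries a nitrogen bearing an ethyl group and a methyl group, while N9 at the far end of the cyano group carries nothing. The reaction as drawn is `C[CH:6]=[N+:7]=[N-:1].CCN(C)[C:3]#[N:9]>>CCN(C)[C:3]1=[N:9][N:1]=[N:7][C@H:6]1C`. As drawn, from left to right, this step is a 1,3-dipolar cycloaddition of a diazo compound to a nitrile.

The left side holds two molecules. The first, `C[CH:6]=[N+:7]=[N-:1]`, is diazoethane, a chain of C6, N7 and N1 with a formal positive charge on N7 and a formal negative charge on N1. The second, `CCN(C)[C:3]#[N:9]`, is the nitrile, its cyano group of C3 and N9 attached to that substituted amine nitrogen. The right side holds one neutral molecule, `CCN(C)[C:3]1=[N:9][N:1]=[N:7][C@H:6]1C`, with a five-membered ring of two carbons and three nitrogens, running C3, N9, N1, N7, C6. Two new bonds close it: C6-C3 forms between the two carbons, and N1-N9 forms between the end nitrogens of the two molecules. No bond breaks as drawn. C6-N7 drops to a single bond, and C3-N9, a triple bond on the left, is a double bond on the right. The formal charges on N7 and N1 are gone. C6 now carries four different groups, namely hydrogen, methyl, N7 and C3, and the product is drawn with one set configuration at that centre.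

By reaction energy is meant the difference between the separate, relaxed molecules of the two sides; only the level of the energy changes: the geometries are those of B3LYP-D3(BJ)/def2-SVP; all energies are electronic energies in the gas phase. At B3LYP/def2-SVP this step's reaction energy is -19.0 kcal/mol; at B3LYP-D3(BJ)/def2-SVP it is -25.6 kcal/mol, a shift of -6.6 kcal/mol. Among the 63 steps counted for this class, the shift has its median at -6.5 kcal/mol; -8.5 kcal/mol to -5.0 kcal/mol holds eight of ten; this step, one of those counted, lies inside that span. For a further step in this class, the reaction energy at B3LYP-D3(BJ)/def2-SVP is estimated as the one at B3LYP/def2-SVP less 6.5 kcal/mol, with a margin of 2.0 kcal/mol (how far the span above reaches from its median); the margin tells how well the one level can stand in for the other in this class, not how accurate either is. This step by the rule: -19.0 kcal/mol less 6.5 kcal/mol comes to -25.5 kcal/mol, against -25.6 kcal/mol at B3LYP-D3(BJ)/def2-SVP, 0.1 kcal/mol away, inside the margin.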